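Study notes. Groups on the reacting atoms, from the drawing: `CC[C:9](CC)([CH2:1]C(=O)C(F)(F)F)[Se@:6](C)=[O:8]>>CC[C:9](CC)=[CH:1]C(=O)C(F)(F)F.C[Se:6][OH:8]`. On the left, C9 carries two ethyl groups and the selenium Se6. Se6 carries a methyl group and the oxygen O8. C9 is joined to C1, which carries H1 and a carbonyl group, and the carbon of that carbonyl group bears a trifluoromethyl group.

As drawn, from left to right, this step is a selenoxide syn elimination.

Reading the two sides against each other: the H1-O8 bond forms, the H1-C1 bond breaks, the C9-Se6 bond breaks, Se6-O8 drops to a single bond, and C1-C9 rises to a double bond. The transition state is s-cis: the carbonyl group on C1 has its oxygen on the same side of its bond to C1 as the forming double bond C1-C9.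

From these structures the step should be fairly easy. The forecaster reasoned that the ketone next to C1 and its trifluoromethyl group would strongly acidify H1. The forecaster expected the negative charge building on C1 to spread onto the carbonyl oxygen. That should lower the barrier. The forecaster argued that a weak carbon-selenium bond and a carbon-hydrogen bond would give way to a strong oxygen-hydrogen bond and a carbon-carbon pi bond. It thought that conjugation of the new pi bond with the ketone would add to that gain. The reaction should be clearly downhill in electronic energy.

Convention to keep in mind from here on: unless something else is named, an energy here is an electronic energy at ωB97M-V/def2-TZVP on geometries from B3LYP-D3(BJ)/def2-SVP in the gas phase and a barrier is counted from the reactant at its lowest located minimum. For this saddle point the calculation gives a barrier that comes to 13.4 kcal/mol in electronic energy above the reactant at its lowest located minimum at ωB97M-V/def2-TZVP//B3LYP-D3(BJ)/def2-SVP in the gas phase. The blind forecast of 17.0 kcal/mol for the barrier in electronic energy above the reactant at its lowest located minimum at ωB97M-V/def2-TZVP//B3LYP-D3(BJ)/def2-SVP in the gas phase proved 3.6 kcal/mol too high.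

Now the level of theory, with all five values side by side. On the geometries optimised at B3LYP-D3(BJ)/def2-SVP, the saddle point's and those of the minima on both sides, the barrier in electronic energy above the reactant at its lowest located minimum in the gas phase comes to 8.8 kcal/mol at B3LYP-D3(BJ)/def2-SVP, 9.5 kcal/mol at B3LYP/6-31G(d), 11.5 kcal/mol at B3LYP-D3(BJ)/6-31G(d), 9.0 kcal/mol at PBE0-D3(BJ)/def2-TZVP and 13.4 kcal/mol at ωB97M-V/def2-TZVP. Going level by level, in electronic energy in the gas phase, the change from B3LYP-D3(BJ)/def2-SVP to B3LYP/6-31G(d)//B3LYP-D3(BJ)/def2-SVP moves the barrier, counted from the reactant at its lowest located minimum, by 0.7 kcal/mol: the two values count as about the same. Next, in electronic energy in the gas phase, the change from B3LYP-D3(BJ)/def2-SVP to B3LYP-D3(BJ)/6-31G(d)//B3LYP-D3(BJ)/def2-SVP raises the barrier, counted from the reactant at its lowest located minimum, by 2.7 kcal/mol. The remaining comparison: in electronic energy in the gas phase, the change from B3LYP-D3(BJ)/def2-SVP to PBE0-D3(BJ)/def2-TZVP//B3LYP-D3(BJ)/def2-SVP moves the barrier, counted from the reactant at its lowest located minimum, by 0.2 kcal/mol: the two values count as about the same.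

Solvent models come last, one medium at a time. The barrier, counted from the reactant at its lowest located minimum, moves by 0.2 kcal/mol on the way from the gas phase into a conductor-like polarizable continuum model of acetonitrile, at B3LYP-D3(BJ)/def2-SVP, in electronic energy: the two values count as about the same; the barrier, counted from the reactant at its lowest located minimum, moves by 0.0 kcal/mol on the way from the gas phase into the SMD (solvation model based on density) continuum model of acetonitrile, at B3LYP-D3(BJ)/def2-SVP, in electronic energy: the two values count as about the same. For the other medium, the barrier, counted from the reactant at its lowest located minimum, moves by 0.1 kcal/mol on the way from the gas phase into a conductor-like polarizable continuum model of toluene, at B3LYP-D3(BJ)/def2-SVP, in electronic energy: the two values count as about the same; the barrier, counted from the reactant at its lowest located minimum, moves by 0.2 kcal/mol on the way from the gas phase into the SMD (solvation model based on density) continuum model of toluene, at B3LYP-D3(BJ)/def2-SVP, in electronic energy: the two values count as about the same.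

Where does the step lead? The path ends with a -8.4 kcal/mol reaction energy in electronic energy between the minima at the two ends of the path at ωB97M-V/def2-TZVP//B3LYP-D3(BJ)/def2-SVP in the gas phase. The same two minima show a -11.2 kcal/mol reaction energy in electronic energy between the minima at the two ends of the path at B3LYP-D3(BJ)/def2-SVP in the gas phase. The separated products show a -4.3 kcal/mol reaction energy in electronic energy between the separate, relaxed molecules of the two sides at ωB97M-V/def2-TZVP//B3LYP-D3(BJ)/def2-SVP in the gas phase. The blind forecast of -15.0 kcal/mol for the reaction energy in electronic energy between the separate, relaxed molecules of the two sides at ωB97M-V/def2-TZVP//B3LYP-D3(BJ)/def2-SVP in the gas phase proved 10.7 kcal/mol too low.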